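Let us start with what the drawing gives us. On the board we write the methoxymethyl member, `COC/[CH:3]=[CH:4]/[CH:6]=[CH:1]/C.c1coc([CH:9]=[O:5])n1>>COC[C@H:3]1[CH:4]=[CH:6][C@@H:1](C)[C@H:9](c2ncco2)[O:5]1`, and beside it the chloro member, `C/[CH:1]=[CH:6]/[CH:4]=[CH:3]/Cl.c1coc([CH:9]=[O:5])n1>>C[C@H:1]1[CH:6]=[CH:4][C@@H:3](Cl)[O:5][C@@H:9]1c1ncco1`. In both, C1 carries a methyl group and C9 carries the oxazole ring, with O5 as the aldehyde oxygen on C9. C3 is the one place where the two differ: it bears a methoxymethyl group in the first reaction and a chlorine atom in the second. The change sits directly on an atom that gains a bond. Two bonds form, C1-C9 and C3-O5. Along the chain, C4-C3 and C1-C6 drop to single bonds and C6-C4 rises to a double bond, while C9-O5 drops to a single bond. A six-membered ring closes that holds O5.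

What would we expect from these structures alone? The forecaster reasoned that the oxazole ring would draw density from the carbonyl group. It reasoned that the barrier would depend mainly on how well the diene would give up electrons and how comfortably the new carbon-oxygen bond would form at C3. The forecaster thought chlorine would pull density out of the diene. It argued that chlorine and the incoming oxygen would repel each other at C3. The forecaster judged the methoxymethyl group to be essentially an alkyl group that would leave the diene richer in electrons. The forecaster expected the methoxymethyl member to have the lower barrier, and it guessed a size for the gap.

The barriers next, and their setting: the setting, unless another is named: electronic energy, ωB97M-V/def2-TZVP//B3LYP-D3(BJ)/def2-SVP, the gas phase, with a barrier measured from the separated molecules. The order of the two members: the blind forecast that the methoxymethyl member would have the lower barrier holds: the barrier in electronic energy above the separated molecules at ωB97M-V/def2-TZVP//B3LYP-D3(BJ)/def2-SVP in the gas phase for the methoxymethyl member, 20.6 kcal/mol, is lower than that for the chloro member, 22.9 kcal/mol. The blind forecast of 2.5 kcal/mol for the gap by which the methoxymethyl member would lie below the other, both barriers taken in electronic energy above the separated molecules at ωB97M-V/def2-TZVP//B3LYP-D3(BJ)/def2-SVP in the gas phase, came out 0.2 kcal/mol too large, which counts as a hit. In the calculation, going from the chloro member to the methoxymethyl member, the barrier in electronic energy above the separated molecules at ωB97M-V/def2-TZVP//B3LYP-D3(BJ)/def2-SVP in the gas phase of the methoxymethyl member lies 2.3 kcal/mol below that of the chloro member.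

Now we turn to the transition states themselves. The calculation has each one exo, with the reacting atoms in a ring of six atoms. For what comes next we need one convention: charges are IAO charges and bond orders are Wiberg bond orders in the IAO basis, at B3LYP-D3(BJ)/def2-SVP. The group stands on C3. The bond to ask about next is C3-O5, and then C1-C9, each with the charges on its two atoms. The two members are about the same in the share of its change in bond order that C1-C9 has made, the share of its change in bond order that C3-O5 has made, the charge on C1, the charge on C3, the charge on C9 and the charge on O5, all at the transition state. Inside the methoxymethyl member, C1-C9 and C3-O5 are about equally far along at the transition state of the methoxymethyl member. Where on the path do these saddle points stand? The transition state is central in both members.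

Then we follow the path past the saddle point to the closed ring. At that end of the step, the reaction energy in electronic energy between the separate, relaxed molecules of the two sides at ωB97M-V/def2-TZVP//B3LYP-D3(BJ)/def2-SVP in the gas phase for the methoxymethyl member, -28.6 kcal/mol, is higher than that for the chloro member, -31.8 kcal/mol. We close with a second pair of barriers on the board: the barrier in electronic energy above the separated molecules at B3LYP-D3(BJ)/def2-SVP in the gas phase for the methoxymethyl member, 14.3 kcal/mol, is lower than that for the chloro member, 18.1 kcal/mol.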